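For `CO[C:6]1=[CH:5][CH2:9]N(C(C)=O)[CH2:3]1>>CO[c:6]1[cH:5][cH:9]n(C(C)=O)[cH:3]1.[H][H]`, the bonds to make and break are these: H9-H3 is new on the product side, while H9-C9 and C3-H3 are gone. The step drawn here, read from left to right, is a loss of dihydrogen from a five-membered ring (a 1,4-elimination across the ring). The left side is one molecule, `CO[C:6]1=[CH:5][CH2:9]N(C(C)=O)[CH2:3]1`. Its ring runs from the nitrogen through C9, C5, C6 and C3 back to the nitrogen, with the ring double bond between C5 and C6. An acetyl group is on the nitrogen and a methoxy group is on C6, which bears no hydrogen, while C5 bears one. C9 and C3 are the two carbons bonded to the nitrogen, and each is a methylene: C9 holds H9 and one unnamed hydrogen, and C3 holds H3 and one unnamed hydrogen. The right side is two molecules. One is `[H][H]`, the dihydrogen made of H9 and H3. The other is `CO[c:6]1[cH:5][cH:9]n(C(C)=O)[cH:3]1`, where C9 and C3 each carry one hydrogen. Drawing that ring with localised bonds, C9-C5 rises to a double bond, C6-C3 rises to a double bond, and C5-C6 drops to a single bond. Both levels are run on one set of geometries, from B3LYP-D3(BJ)/def2-SVP; the energies are electronic, in the gas phase; reaction energies are differences between the separate, relaxed molecules of the two sides. This step's reaction energy reads 18.1 kcal/mol at B3LYP/def2-SVP and 19.7 kcal/mol at B3LYP-D3(BJ)/def2-SVP; that is a shift of +1.6 kcal/mol. Over 210 counted steps of this class, the median shift is +1.7 kcal/mol and eight of ten fall between +1.4 kcal/mol and +2.1 kcal/mol; this step, one of those counted, lies inside that span. As to a further step of the class, the reaction energy at B3LYP-D3(BJ)/def2-SVP is estimated as the one at B3LYP/def2-SVP plus 1.7 kcal/mol, allowing 0.4 kcal/mol (how far the span above reaches from its median); the margin tells how well the one level can stand in for the other in this class, not how accurate either is. On this step: 18.1 kcal/mol plus 1.7 kcal/mol gives 19.8 kcal/mol, where B3LYP-D3(BJ)/def2-SVP gives 19.7 kcal/mol, 0.1 kcal/mol away, inside the margin.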